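`C[C:9](C)=[N:3][N:7](C)[C:5](=O)O`

Two methyl groups sit on C9, while a methyl group and a carboxylic acid group sit on N7, in this step: `C[C:9](C)=[N:3][N:7](C)[C:5](=O)O>>C[C:9](C)=[N+:3]([C:5](=O)O)[N-:7]C`. The steps of its class are taken from two public data sets and computed anew: those in which the same pattern of bonds between the same elements forms, breaks and changes in order.

The reactant, `C[C:9](C)=[N:3][N:7](C)[C:5](=O)O`, is a hydrazone of acetone. C9 carries its two methyl groups and a double bond to N3. N3 has two neighbours, C9 and N7, and bears neither a hydrogen nor a substituent of its own. N7 has three neighbours: N3, a methyl carbon and C5. C5 is the carbon of the acid group, and it carries one doubly bonded oxygen and one hydroxyl oxygen. C5 is attached to no other carbon. Every atom of the reactant is formally neutral, and the molecule contains no ring. The two nitrogens are directly bonded, so the atom that receives the acid group is the immediate neighbour of the atom that gives it up.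

One molecule goes in and one comes out, and the two are isomers. In the drawn change, one bond breaks and one bond forms. N7-C5 breaks. C5-N3 forms as the new bond. The acid group itself stays whole, with both of its oxygens still on C5, and the nitrogen-nitrogen bond stands on both sides of the arrow. The three methyl groups stay on the atoms that held them in the reactant.

The product, `C[N-:7][N+:3]([C:5](=O)O)=[C:9](C)C`, has the acid group on N3, which now bears a formal positive charge. N7, now bonded to N3 and its methyl group alone, bears a formal negative charge.

Barriers from the minimum at the reactant end of the path, in electronic energy, in the gas phase, on geometries optimised at B3LYP-D3(BJ)/def2-SVP. The barrier of this step: 54.6 kcal/mol at B3LYP/def2-SVP; 54.8 kcal/mol at B3LYP-D3(BJ)/def2-SVP; the move, +0.2 kcal/mol. For that change the class's median is +0.3 kcal/mol over 59 steps computed alike; eight of ten lie between -0.6 kcal/mol and +0.7 kcal/mol; this step lies inside that span. The class's median move, +0.3 kcal/mol, is small: what counts on a next step of this class computed alike is the allowance: the barrier at B3LYP/def2-SVP with the median added came within 0.9 kcal/mol of the barrier at B3LYP-D3(BJ)/def2-SVP in eight of ten or more of these steps. For this step the sum is 54.9 kcal/mol and the barrier at B3LYP-D3(BJ)/def2-SVP 54.8 kcal/mol: 0.1 kcal/mol apart, within the allowance; taken as it is, the barrier at B3LYP/def2-SVP misses that at B3LYP-D3(BJ)/def2-SVP by 0.2 kcal/mol; this step is itself among the 59 steps counted.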